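The nitrile, the amide and the tetrazole ring come through this step untouched, and they sit in the same places on both sides. Here is the step, drawn from start to end: `N#Cc1cc(C(=O)[NH:5]c2cccc(-c3nnn[nH]3)c2)c[c:1]([Br:4])c1.[Cu:2]<-1([O:3]C)<-[n]2ccccc2-c2[n]1cccc2>>[Cu:2]<-1([c:1]2cc(cc(c2)C#N)C([NH:5]c2cc(-c3nnn[nH]3)ccc2)=O)(<-[n]2ccccc2-c2cccc[n]21)([Br:4])[O:3]C`. The step is an oxidative addition of an aryl halide to a neutral copper complex. At the start Cu2 holds bipyridine and methoxide. The partner is an aryl bromide: a benzene ring with Br4 on C1, plus a nitrile and the amide carbonyl. The amide nitrogen carries H5 and another benzene ring, and that ring ends in the tetrazole. O3 is the methoxide oxygen on Cu2. The origin of geometries and energies is OrbMol v2 (a neural network potential). In the drawing Cu2-C1 and Cu2-Br4 form while C1-Br4 breaks.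

The drawing leaves several things open. Do the two partners already sit together when the step begins? At the start the two molecules form a single complex. At the start the aryl halide lies beside the complex and is not bound to Cu2, so the barrier holds its whole approach. Does the amide hydrogen stay near the methoxide oxygen along the way? In the first minimum H5···O3 is 1.7 Å, at the saddle point 2.0 Å, in the second minimum 3.6 Å. How far has the old carbon-bromine bond gone by the top of the climb? In the first minimum C1-Br4 is 1.89 Å, at the transition state 2.45 Å, in the second minimum 2.97 Å. And how much of the new bonding to the metal is in place by then? Cu2-C1 passes from 1.93 Å at the transition state to 1.89 Å in the second minimum. Cu2-Br4 is 2.29 Å at the transition state and 2.31 Å in the second minimum. Does the corner at copper open as Br4 arrives? The angle C1-Cu2-Br4 moves from 70° at the saddle point to 90° in the second minimum. The angle O3-Cu2-C1 passes from 92° in the transition structure to 87° in the second minimum. What happens to the methoxide bond? At the saddle point Cu2-O3 is 1.98 Å, in the second minimum 1.84 Å.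

OrbMol v2 approximates ωB97M-V/def2-TZVPD; a small network trained at this level on similar steps corrected its electronic energies. Which spin state goes into the energies? The complex was computed as a singlet throughout. Barriers are counted from the first minimum, in gas-phase electronic energy, unless noted. The climb costs a 30.1 kcal/mol barrier in electronic energy. One arrangement and conformer of the partners was followed, and a lower one is not ruled out. The step ends 28.1 kcal/mol above its start in electronic energy. Against that stands a barrier of 2.0 kcal/mol in electronic energy for the way back. One barrier of the step, forward or back, lies near the error of the method. The thermal terms come from the uncorrected potential. With those terms added, this step carries a free energy barrier of 30.4 kcal/mol at 298 K and one atmosphere (low modes treated after Grimme), and in free energy at 298 K the end lies at 27.1 kcal/mol against the start. Copper holds one nitrogen of the chelating ligand only loosely at the end of this step.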